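`C[Se:6]C.Clc1ccc([C:5](=[O:9])[O:2][OH:3])cc1`

Which bonds have to be made and broken between Se6, O3, O2, H3 and O9 in `C[Se:6]C.Clc1ccc([C:5](=[O:9])[O:2][OH:3])cc1>>C[Se:6](C)=[O:3].Clc1ccc([C:5]([OH:9])=[O:2])cc1`?

As drawn, from left to right, this step is an oxidation of a selenide to the selenoxide by a peracid.

Se6-O3 and H3-O9 are the two new bonds on the product side. O3-H3 and O3-O2 are gone from it.

What stands on the left? The selenide is dimethyl selenide: Se6 carries two methyl groups and has no bond to oxygen. The peracid is para-chloroperbenzoic acid. Its chain runs from C5 through O2 and O3 to H3. C5 also carries O9, drawn with a double bond, and a six-membered benzene ring with a chlorine atom para to C5.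

What stands on the right? Dimethyl selenoxide has Se6 bonded to its two methyl groups and to O3, drawn with a double bond. The other product is para-chlorobenzoic acid, the carboxylic acid of that same ring.

Where do the two moving atoms end up? O3 passes from O2 to Se6. H3 passes from O3 to O9.

What becomes of the two carbon-oxygen bonds at C5? O2-C5 rises to a double bond, and C5-O9 drops to a single bond.

Each reaction energy is taken between the separate, relaxed molecules of the two sides; both levels are run on one set of geometries, from B3LYP-D3(BJ)/def2-SVP; electronic energies in the gas phase are used throughout. At B3LYP/def2-SVP this step's reaction energy is -23.7 kcal/mol; at B3LYP-D3(BJ)/def2-SVP it is -24.4 kcal/mol; that is a shift of -0.7 kcal/mol. In this class, with 36 steps counted, the same change of level shifts the reaction energy by -1.0 kcal/mol in the median, by -1.5 kcal/mol to -0.8 kcal/mol in eight of ten; this step is among those counted and lies over that span. Given a further step of the class, the class's rule gives that step's reaction energy at B3LYP-D3(BJ)/def2-SVP as the one at B3LYP/def2-SVP less 1.0 kcal/mol; 0.5 kcal/mol is the margin, as far as that span reaches from the median; the margin tells how well the one level can stand in for the other in this class, not how accurate either is. Applied to this step, the rule turns -23.7 kcal/mol into -24.7 kcal/mol (less 1.0 kcal/mol), where B3LYP-D3(BJ)/def2-SVP gives -24.4 kcal/mol, 0.3 kcal/mol away, inside the margin; since the margin is the span's longer side, a step beyond the end nearer the median can still lie inside it.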